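Student: Which bonds change in `C1C[C@H:7]([N:3]=[N+:1]=[N-:2])[CH:8]=[CH:5]C1>>C1C[CH:7]=[CH:8][C@H:5]([N:2]=[N+:1]=[N-:3])C1`, and how high is the barrier of this step?

Tutor: The bond to make is N2-C5 and the bond to break is N3-C7. The step drawn here, read from left to right, is a [3,3]-sigmatropic shift of an allylic azide (Winstein rearrangement). The two sides of this step are mirror images of one molecule, which a drawing without stereo marks does not show: the step is degenerate. The reactant is a six-membered carbon ring with one double bond, C8-C5, and the azide group on C7, the ring carbon bonded to C8. Three methylene groups complete the ring. The azide is a chain of three nitrogens: N3 is bonded to C7, N1 stands in the middle with a positive formal charge, and N2 stands at the free end with a negative formal charge. In the product, C7-C8 rises to a double bond, C8-C5 drops to a single bond, C5 bears the azide through N2, and N3 is the free end with the negative formal charge. Measured from the reactant at its lowest located minimum, the two barriers share one level, B3LYP-D3(BJ)/def2-SVP in the gas phase, which also gave geometries and harmonic frequencies; in this class one molecule passes through the saddle point. No vibration is ever at rest; what all of them keep at absolute zero is the zero-point energy, and its change enters the barrier. This step shows 23.9 kcal/mol as electronic barrier and 22.8 kcal/mol with zero-point energy, hence a correction of -1.1 kcal/mol. In the 141 steps counted for this class the median correction is -1.3 kcal/mol, four in five from -1.6 kcal/mol to -1.1 kcal/mol; this step's correction lies at the upper end of that range. The rule to carry over: electronic barrier less 1.3 kcal/mol gives the barrier with zero-point energy, within 0.3 kcal/mol for at least four in five counted steps. What the median correction gives here, 22.6 kcal/mol, misses the computed 22.8 kcal/mol by 0.2 kcal/mol: inside the margin.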